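Stand with me at the reactant end of the path, where every bond is still as drawn. The molecule is `[C:4](=[NH:8])=[N:3][CH:6]=[CH2:1]`, an open chain. Read it from one end: N8, which carries a hydrogen, is doubly bonded to C4; C4 is doubly bonded to N3; N3 is singly bonded to C6; and C6 is doubly bonded to the terminal methylene carbon C1. The two ends of this chain of five atoms, N8 and C1, are not bonded to each other.

Now look at the product, `[C-:4]1=[N+:3]=[CH:6][CH2:1][NH:8]1`. What is new? C1-N8 forms, and the chain has become a ring of five atoms. The whole change is `[C:4](=[NH:8])=[N:3][CH:6]=[CH2:1]>>[C-:4]1=[N+:3]=[CH:6][CH2:1][NH:8]1`. In the drawn product N8-C4 drops to a single bond, C6-C1 drops to a single bond, and C6-N3 rises to a double bond. C4 is drawn with a formal negative charge and N3 with a formal positive charge, and C4 has only its two ring neighbours. At the transition state the reacting atoms form a ring of five atoms.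

So you have questions to carry along the path. How far apart are C1 and N8 at the start of the stretch in which the bonds change, and what does the energy stand at there? Where on that stretch does the transition state lie? Do the bonds change in one go or in separate phases? How high is the barrier? And what is left to do at the product end?

Two conventions, and then we walk. On the energies, the level is B3LYP-D3(BJ)/def2-SVP in the gas phase and the energies are given in electronic energy, unless something else is named; a barrier is counted from the minimum at the reactant end of the path. On the bonding, by bond order is meant the Wiberg bond order in the IAO basis, by charge the IAO charge.

Fix your eye on the gap between the methylene carbon and the nitrogen that bears the hydrogen. In the calculation, at 1% of the stretch of the path in which the bonds change the electronic energy at B3LYP-D3(BJ)/def2-SVP in the gas phase is 39.9 kcal/mol above the minimum at the reactant end of the path, with C1-N8 at 2.44 Å (bond order 0.09).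

Which way does the path go from here, in how many phases? Along the path the bonds change in one stage. Where is the top? On the computed path the transition state comes at 48% of the stretch of the path in which the bonds change. How does that place read in terms of the bonds themselves? Judged by how far the bond changes have come, the transition state is central. And the new bond alone? For it, C1-N8 is half changed at 52% of the stretch of the path in which the bonds change.

How high is that top? The path's own level gives a barrier in electronic energy above the minimum at the reactant end of the path at B3LYP-D3(BJ)/def2-SVP in the gas phase that comes to 58.4 kcal/mol. A single-point energy on the same geometries yields a barrier in electronic energy above the minimum at the reactant end of the path at ωB97M-V/def2-TZVP//B3LYP-D3(BJ)/def2-SVP in the gas phase that comes to 58.4 kcal/mol.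

Now go past the top and on toward the ring. Look once again at the same pair of atoms, C1 and N8, and at the energy that goes with them. Close to the product end, at 97% of the stretch of the path in which the bonds change the electronic energy at B3LYP-D3(BJ)/def2-SVP in the gas phase is 37.4 kcal/mol above the minimum at the reactant end of the path, with C1-N8 at 1.57 Å (bond order 0.92).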